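`C/[N:2]=[CH:8]/N.N/[CH:6]=[CH:4]/O`

Bonds to make: C8-C6 and N2-C4; double bonds to give up: C4-C6 and C8-N2; all of it in `C/[N:2]=[CH:8]/N.N/[CH:6]=[CH:4]/O>>C[N:2]1[CH:8](N)[CH:6](N)[CH:4]1O`. The bonds that change in this step: a carbon-carbon bond forms, a carbon-nitrogen bond forms, a carbon-carbon double bond becomes a single bond and a carbon-nitrogen double bond becomes a single bond; the members of its class, steps that start from two molecules, drawn from a public data set and recomputed here, share this pattern. Of a structure only the changing bonds, and which of them have an atom in common, decide on membership; 10 non-hydrogen atoms is the largest member's size.

The left-hand molecule is an amidine: N2 carries a methyl group and a double bond to C8, and C8 carries one hydrogen and an amino group. The right-hand molecule is a two-carbon alkene with a different group at each end: C4 bears a hydroxyl group and one hydrogen, C6 bears an amino group and one hydrogen. Neither molecule has a ring or a formal charge. The new bonds pair the two molecules end to end. C8-C6 forms between the two carbons that carry amino groups. N2-C4 forms between the methyl-bearing nitrogen and the carbon with the hydroxyl group. C4-C6 drops to a single bond, and C8-N2 drops to a single bond. New in the product is a four-membered ring, an azetidine, closed by those two bonds: N2 now bears its methyl group and two ring carbons, C8 and C6 each an amino group and a hydrogen beside their two ring bonds, and C4 a hydroxyl group and a hydrogen beside its two.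

Counted from the separated molecules: electronic energies, gas phase, geometries from B3LYP-D3(BJ)/def2-SVP throughout. Between B3LYP/def2-SVP and B3LYP-D3(BJ)/def2-SVP this step's barrier moves by -6.9 kcal/mol: from 61.2 kcal/mol to 54.3 kcal/mol. Of its class 85 steps are computed alike: for them that move has a median of -7.2 kcal/mol, and eight of ten lie between -8.4 kcal/mol and -5.9 kcal/mol: this step lies inside that span. For a next step computed alike expect the barrier at B3LYP-D3(BJ)/def2-SVP within 1.3 kcal/mol of its barrier at B3LYP/def2-SVP plus the class's median: the sum lay that near in eight of ten or more of the steps counted. With nothing added this step's barriers at B3LYP/def2-SVP and at B3LYP-D3(BJ)/def2-SVP lie 6.9 kcal/mol apart; the class's median added gives a sum of 54.0 kcal/mol, 0.3 kcal/mol away: within the allowance. The 85 steps counted include this step.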